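`C[C:9]#[N+:2][CH2-:1].C[C:6](CC#N)=[CH2:7]>>C[C:9]1=[N:2][CH2:1][C@@:6](C)(CC#N)[CH2:7]1`

`C[C:9]#[N+:2][CH2-:1].CCC(=O)[C:6](C)=[CH2:7]>>CCC(=O)[C@@:6]1(C)[CH2:1][N:2]=[C:9](C)[CH2:7]1`

Taken from left to right as drawn, each of the two reactions is a 1,3-dipolar cycloaddition of a nitrile ylide to an alkene.

What stays the same in both reactions is the nitrile ylide, with a methyl group on C9, the nitrogen N2 and the methylene end C1. On the left-hand side of the cyanomethyl member and of the propanoyl member, this ylide stands beside an alkene whose two carbons are C6 and the methylene carbon C7. That makes two separate molecules going in. One molecule comes out on the right-hand side: a five-membered ring holding a carbon-nitrogen double bond. Two bonds are new on the right: C9-C7 forms and C1-C6 forms. C7-C6 drops to a single bond. The carbon-nitrogen triple bond of the ylide is that ring double bond on the right. No bond is lost outright, and no atom leaves. The one group changed from member to member stands on C6: a cyanomethyl group in the cyanomethyl member, a propanoyl group in the propanoyl member. On each side it sits directly on an atom whose bonds change: an alkene carbon on the left, a ring carbon between C1 and C7 on the right. In the cyanomethyl group, a methylene carbon is bonded to C6 and carries the cyano group. In the propanoyl group, the carbonyl carbon is bonded to C6 and carries the ethyl group.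

Reactants and products keep the structures optimised at B3LYP-D3(BJ)/def2-SVP, at whichever level their energy is computed; the four reaction energies are electronic energies, computed for the gas phase; a reaction energy is, for both members, the difference between the separate, relaxed molecules of the two sides, left-hand side subtracted from right-hand side; a difference of 1.0 kcal/mol or less is too close to call; above that, the lower reaction energy is the more negative or less positive one.

The reaction energies at B3LYP-D3(BJ)/def2-SVP are -71.8 kcal/mol (the cyanomethyl member) and -68.9 kcal/mol (the propanoyl member); the difference comes to 2.9 kcal/mol, and the lower value belongs to the cyanomethyl member.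

At ωB97M-V/def2-TZVP the cyanomethyl member shows a reaction energy of -78.8 kcal/mol, the propanoyl member one of -76.4 kcal/mol; the cyanomethyl member's reaction energy is the lower of the two, by 2.4 kcal/mol.

The difference, the propanoyl member's reaction energy less the cyanomethyl member's, is what a formal exchange would cost or give: the propanoyl member's reaction forwards together with the cyanomethyl member's backwards.

As the level changes, the cyanomethyl member's reaction energy shifts by -7.0 kcal/mol, the propanoyl member's by -7.5 kcal/mol: the difference goes from +2.9 kcal/mol to +2.4 kcal/mol, a change of 0.5 kcal/mol.

For 328 counted pairs from 315 reactions of the class, by size, reaction energies shift by 6.4 kcal/mol in the median and differences change by 0.5 kcal/mol; eight in ten differences change by no more than 1.1 kcal/mol; for the 225 pairs that can be ranked at B3LYP-D3(BJ)/def2-SVP, the ranking at ωB97M-V/def2-TZVP is the same in 201, reversed in none and too close to call in 24; the pairs counted for the class include this pair.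

On a further pair from this class, carry the difference at B3LYP-D3(BJ)/def2-SVP over unchanged; eight times out of ten the difference at ωB97M-V/def2-TZVP lies within 1.1 kcal/mol of that; the lower member stays the lower in 201 of 225 pairs that can be ranked; a difference changes by 0.5 kcal/mol in the median, a reaction energy on its own shifts by 6.4 kcal/mol: at least twice as much; the accuracy of either level is not what these counts test.

Carried over unchanged, this pair's difference would be off by 0.5 kcal/mol, within the 1.1 kcal/mol allowed; the ranking is the same both times: the cyanomethyl member lies lower at B3LYP-D3(BJ)/def2-SVP and at ωB97M-V/def2-TZVP.

How often such an estimate holds was counted on some computed cases of the class; for further cases it may hold less often.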